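Read off the drawing, with the groups on and next to the reacting atoms: `COC(OC)/[N:7]=[CH:2]/[O:1][C:4](C)=O>>COC(OC)[N:7]([CH:2]=[O:1])[C:4](C)=O`. The step drawn here, read from left to right, is a Mumm rearrangement. On the left, N7 is doubly bonded to C2 and singly bonded to the carbon of a dimethoxymethyl group, a carbon bearing two methoxy groups and one hydrogen. C2 carries one hydrogen, and its remaining bond goes to O1. O1 is singly bonded to C4, the carbonyl carbon of an acetyl group. C4 also carries a methyl group and a doubly bonded oxygen. The reactant is a single open-chain molecule. The right side is a single open-chain molecule too, an imide. N7 has three single bonds to carbon: to the dimethoxymethyl carbon, to C2 and to C4. C2, with its hydrogen and O1, is a formyl group on N7, and C4 is the carbonyl carbon of an acetyl group on the same nitrogen. N7-C4 is the new bond, and O1-C4 breaks: the acetyl carbon C4 passes from O1 to N7. C2-O1 rises to a double bond, and C2-N7 drops to a single bond. The geometries come from B3LYP-D3(BJ)/def2-SVP and stay the same at both levels; by reaction energy is meant the difference between the reactant and the product, each at its lowest located minimum; the energies are electronic, in the gas phase. This step's reaction energy reads -18.0 kcal/mol at B3LYP-D3(BJ)/def2-SVP and -14.6 kcal/mol at B3LYP-D3(BJ)/def2-TZVP: a shift of +3.4 kcal/mol. Among the 147 steps counted for this class, the same change of level shifts the reaction energy by +2.1 kcal/mol in the median, by +1.2 kcal/mol to +2.8 kcal/mol in eight of ten; this step, one of those counted, lies over that span. For a further step of this class, add 2.1 kcal/mol to the value at B3LYP-D3(BJ)/def2-SVP, and the result estimates that step's reaction energy at B3LYP-D3(BJ)/def2-TZVP; 0.9 kcal/mol is the margin, that span's farthest reach from its median; it is the shift's spread that the margin measures: how near either level comes to the true value is another matter. Applied to this step, the rule turns -18.0 kcal/mol into -15.9 kcal/mol (plus 2.1 kcal/mol); the calculation at B3LYP-D3(BJ)/def2-TZVP has -14.6 kcal/mol, 1.3 kcal/mol away, outside the margin.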